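Bonds to make and break, read off `CC(=O)O/[CH:3]=[CH:7]/[CH2:9][CH2:5]/[CH:8]=[CH:4]/C>>CC(=O)O[C@@H:3]([C@@H:4](C)[CH:8]=[CH2:5])[CH:7]=[CH2:9]`: C4-C3 forms and C5-C9 breaks. Note to self: the labels run in no chain order, so walk the reactant atom by atom.

Start at the ester oxygen. It is bonded to C3, and C3 is double-bonded to C7. C7 carries the methylene carbon C9, C9 is joined to the methylene carbon C5, C5 is joined to C8, and C8 is double-bonded to C4, which bears the methyl group. Both double bonds are drawn trans. So the reactant is an open chain with two carbon-carbon double bonds and two methylene carbons between them.

What can a bond shift do with that? Take the bond between the methylene carbons as the one to give up: C5-C9 breaks. Each of its atoms stands next to a double bond, C9 next to C7 and C5 next to C8. The outer ends of those double bonds are C3 and C4, and they are the atoms left to join, so C4-C3 forms. Now go round the chain. C9-C7 rises to a double bond, and C8-C5 rises to a double bond on the other side. The old double bonds give way: C7-C3 drops to a single bond, and C4-C8 drops to a single bond. All of this happens in the same step, a Cope rearrangement. Read the product from one end: C9, C7, C3, C4, C8, C5, an open chain again, with its double bonds at the two ends.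

At the saddle point the reacting atoms form a ring of six atoms, in a boat shape.

No structure was relaxed in a solvent: each number there rests on single points at the gas-phase geometries and is set against the gas phase; energies are electronic, at B3LYP-D3(BJ)/def2-SVP, the barrier counted from the minimum at the reactant end of the path; 0.5 kcal/mol or less counts as about the same. For this boat saddle point the calculation finds a barrier of 40.0 kcal/mol in the gas phase. C3 keeps its bond to the ester oxygen on both sides of the reaction. With the conductor-like model, acetonitrile lowers the barrier by 0.2 kcal/mol; toluene lowers it by 0.1 kcal/mol: both count as about the same as in the gas phase. C4 keeps its methyl group on both sides. With SMD, acetonitrile raises the barrier by 0.2 kcal/mol; toluene raises it by 0.6 kcal/mol: the first counts as about the same as in the gas phase. C7 and C9 make up one vinyl group of the product, C8 and C5 the other. For toluene SMD leaves the barrier 0.7 kcal/mol above the conductor-like model's, the larger of the two gaps between the models. C3 and C4 are the two stereocentres of the product as drawn. Charges are IAO charges. The labelled atoms are the chain carbons C3, C7, C9, C5, C8 and C4 as drawn: C4-C3 forms, C5-C9 breaks, C9-C7 and C8-C5 rise to double bonds, and C7-C3 and C4-C8 drop to single bonds. At the transition state the labelled atoms bear about as much charge, signs aside, as at the reactant end of the path. Take 100 steps computed alike whose labelled atoms bear about as much charge, signs aside, at the transition state: acetonitrile in the conductor-like model lowers the barrier in 48 of them, leaves it about the same in 35 and raises it in 17; this step is among the 35 with about the same barrier; in SMD acetonitrile leaves this step's barrier about the same. This step's gas-phase barrier is better taken from ωB97M-V/def2-TZVP, which on the same geometries gives 47.6 kcal/mol.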